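Made and broken in `N[O:6][C:1](=[O:5])[CH:2]=[C:4](O)O>>N[O:6][C:4](O)(O)[CH:2]=[C:1]=[O:5]`: C4-O6 forms, C1-O6 breaks. A class here gathers steps in which the same bonds change; in this step a carbon-oxygen bond forms, a carbon-oxygen bond breaks, a carbon-carbon single bond becomes a double bond and a carbon-carbon double bond becomes a single bond; its fellow members are steps that start from one molecule, from two public data sets, recomputed here. The sorting looks at the changing bonds and at which of them share an atom, at nothing beyond in the molecule; the members hold up to 10 non-hydrogen atoms. Note to self: read the reactant along its chain. O6 carries an amino group on one side and C1 on the other. C1 is a carbonyl carbon, holding O5 by a double bond and O6 and C2 by single bonds. C2 carries one hydrogen and is joined by a double bond to C4. C4 bears two hydroxyl groups. The drawing has no ring and no formal charge. O6 has to leave C1 and end up on C4, so it moves between the two carbons flanking C2, taking its amino group along. C4-C2 drops to a single bond and C1-C2 rises to a double bond. At the saddle point, four of the five labelled atoms form a ring and the remaining one lies outside it. New in the product: C4 is a saturated carbon bearing three oxygens, namely O6 and both hydroxyl groups, and C1 is now a ketene carbon, double-bonded to both C2 and O5. Electronic energies in the gas phase, barriers from the minimum at the reactant end of the path; both levels on geometries from B3LYP-D3(BJ)/def2-SVP. This step's barrier reads 39.6 kcal/mol at B3LYP-D3(BJ)/def2-SVP and 40.0 kcal/mol at ωB97M-V/def2-TZVP, a move by +0.4 kcal/mol. The class's own record, 302 steps computed alike: a median move of +0.7 kcal/mol, eight of ten from -1.5 kcal/mol to +4.4 kcal/mol: this step lies inside that span. The class's median move, +0.7 kcal/mol, is smaller than the allowance, so it is the allowance that counts; take the barrier at B3LYP-D3(BJ)/def2-SVP of a next step computed alike and add the median of its class; the barrier at ωB97M-V/def2-TZVP should lie within 3.7 kcal/mol of that: the sum lay that near in eight of ten or more of the steps counted. This step's own barriers, 39.6 kcal/mol at B3LYP-D3(BJ)/def2-SVP and 40.0 kcal/mol at ωB97M-V/def2-TZVP, differ by 0.4 kcal/mol; the class's median added gives a sum of 40.3 kcal/mol, 0.3 kcal/mol away: within the allowance. The 302 steps counted include this step.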